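Look at what the forecaster could see, and you know what it was working from: the structures, the bonds that change, the level, the medium and the question. It could see no number of the calculation. Here is the step as drawn: `C[C:1]([CH3:8])=[C:4](C)[C:5](c1cccc(C(F)(F)F)c1)=[O:6]>>C[C:1](=[CH2:8])/[C:4](C)=[C:5](/c1cccc(C(F)(F)F)c1)[OH:6]`. The step drawn here, read from left to right, is a [1,5] sigmatropic shift of hydrogen from a methyl group, cis to the carbonyl group, to the oxygen of an enone or enal, giving a dienol.

Read the left side with me. C1 carries two methyl groups, and C8 is the carbon of one of them. C1 is double-bonded to C4, and C4 bears a methyl group of its own and is joined to C5. C5 is the carbonyl carbon, with O6 on it, and it also carries an aryl ring with a trifluoromethyl group in the meta position. What must happen? H8-C8 breaks and H8-O6 forms. C8-C1 rises to a double bond and C4-C5 rises to a double bond, while C5-O6 drops to a single bond and C1-C4 drops to a single bond.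

How high should that climb be? The forecaster reasoned that a carbonyl group with a tetrasubstituted alkene should lie below an enol with a disubstituted alkene. It concluded that the step would be endergonic. The forecaster also argued that H8 would be moving from a strong carbon-hydrogen bond to a weaker oxygen-hydrogen bond. It thought that both points would push the barrier up. And what would the saddle point look like? The forecaster expected the transition state to be late, with H8 further from C8 than from O6. It guessed a length for each of those two bonds as well as a figure for the barrier.

Now turn to the calculation. Unless something else is named, an energy here is a free energy (harmonic, 1 atm) at ωB97M-V/def2-TZVP on geometries from B3LYP-D3(BJ)/def2-SVP in the gas phase and a barrier is counted from the minimum at the reactant end of the path. Start with the two ends of the path, where you meet a reaction energy that comes to 12.1 kcal/mol between the minima at the two ends of the path, in free energy (harmonic, 1 atm) at ωB97M-V/def2-TZVP//B3LYP-D3(BJ)/def2-SVP in the gas phase. And the climb itself? With the saddle point and the minima on both sides kept as optimised at B3LYP-D3(BJ)/def2-SVP, the barrier in free energy (harmonic, 1 atm) above the minimum at the reactant end of the path in the gas phase comes to 26.9 kcal/mol at B3LYP-D3(BJ)/def2-SVP, 30.5 kcal/mol at M06-2X/def2-TZVP, 31.3 kcal/mol at ωB97X-D/6-311+G(d,p), 29.5 kcal/mol at ωB97X-D/def2-SVP and 31.1 kcal/mol at ωB97M-V/def2-TZVP. The blind forecast of 38.0 kcal/mol for the barrier in free energy (harmonic, 1 atm) above the minimum at the reactant end of the path at ωB97M-V/def2-TZVP//B3LYP-D3(BJ)/def2-SVP in the gas phase came out 6.9 kcal/mol too high. How many stages does the path have? The path has a single stage.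

Next, the saddle point. Take the bond that breaks: the path begins with H8-C8 measuring 1.10 Å at the reactant end of the path, and the optimised structure has H8-C8 measuring 1.37 Å at the transition state. The forecast of 1.40 Å for H8-C8 came out 0.03 Å too long, which counts as a hit. On the oxygen side, the path closes with H8-O6 measuring 0.97 Å at the product end of the path, and the saddle point has H8-O6 measuring 1.25 Å at the transition state. The forecast of 1.22 Å for H8-O6 came out 0.03 Å too short, which counts as a hit.

How far have the bonds come? By bond order is meant the Wiberg bond order in the IAO basis, by charge the IAO charge, at B3LYP-D3(BJ)/def2-SVP. At the saddle point you find a bond order of 0.44 for H8-C8 at the transition state beside a bond order of 0.41 for H8-O6. H8-C8 stands at 55% of its change in bond order, and H8-O6 stands at 51% of its change in bond order. H8-C8 and H8-O6 are about equally far along at the transition state. What about the heavy atoms between the two ends of the hydrogen's path? The carbon chain shows a bond order of 1.36 for C8-C1 at the transition state, a bond order of 1.35 for C4-C5 and a bond order of 1.35 for C1-C4. The carbon-oxygen bond shows a bond order of 1.38 for C5-O6.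

And the charges on the atoms at the two ends of the shift? H8 carries a charge of 0.14 e on H8 at the reactant end of the path, and then a charge of 0.27 e on H8 at the transition state. C8 carries a charge of -0.39 e on C8 at the reactant end of the path, and then a charge of -0.45 e on C8 at the transition state. O6 carries a charge of -0.41 e on O6 at the reactant end of the path, and then a charge of -0.44 e on O6 at the transition state.

The two forming and breaking bonds have made 53% of their change in bond order on average. On the position of the transition state, the blind forecast that the transition state would be late does not hold: the transition state is central.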